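The structures of `C=[C:2](C/[CH:9]=[C:4](\N)O)[NH2:6]>>C=[C:2]1C[C@H:9]1[C:4](N)(O)[NH2:6]` place an amino group on C2 and a second amino group and a hydroxyl group on C4, while C9 carries one hydrogen.

A carbon-carbon bond forms, a carbon-nitrogen bond forms, a carbon-nitrogen bond breaks and a carbon-carbon double bond becomes a single bond: this step and the other members of its class, steps that start from one molecule, taken from two public data sets and computed anew, share this pattern of bonds. Of a structure only the changing bonds, and which of them have an atom in common, decide on membership; 10 non-hydrogen atoms is the largest member's size.

The reactant is one open chain of five carbon atoms. C2 bears the amino nitrogen N6 and a terminal methylene group joined to it by a double bond, and its third neighbour is a methylene carbon that links it to C9. C9 is joined to C4 by a double bond. C2 and C9 have that linking carbon as their common neighbour, and C4 stands at the far end of the chain from the terminal methylene group. In the step, C2-C9 forms and C2-N6 breaks. C4-N6 forms and C4-C9 drops to a single bond. At the saddle point the reacting atoms C2, C9, C4 and N6 form a ring of four atoms. The product holds a new ring of three carbon atoms, closed by C2-C9. In it, C2 bears no nitrogen and carries the methylene group outside the ring, C9 is a stereocentre as drawn, and C4, now singly bonded to the ring, holds two amino groups and the hydroxyl group.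

On geometries from B3LYP-D3(BJ)/def2-SVP throughout: electronic energies in the gas phase, with barriers from the minimum at the reactant end of the path. This step's barrier reads 83.0 kcal/mol at B3LYP/def2-SVP and 81.9 kcal/mol at B3LYP-D3(BJ)/def2-SVP, a move by -1.1 kcal/mol. That move has a median of -0.7 kcal/mol in its class (182 steps computed alike) and runs from -1.8 kcal/mol to +0.2 kcal/mol in eight of ten: this step lies inside that span. The class's median move, -0.7 kcal/mol, is smaller than the allowance, so it is the allowance that counts; what carries over to a next step computed alike is the barrier at B3LYP/def2-SVP plus the class's median, with an allowance of 1.1 kcal/mol, as an estimate of the barrier at B3LYP-D3(BJ)/def2-SVP: the sum lay that near in eight of ten or more of the steps counted. This step's own barriers, 83.0 kcal/mol at B3LYP/def2-SVP and 81.9 kcal/mol at B3LYP-D3(BJ)/def2-SVP, differ by 1.1 kcal/mol; the sum with the median, 82.3 kcal/mol, is 0.4 kcal/mol off, within the allowance. This step is itself among the 182 steps counted.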